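Start with what hangs on the reacting atoms in `C/[CH:1]=[CH:3]/[CH:7]=[O:9].C[C:8](C)=[CH:5]c1ccco1>>C[C@@H:1]1[CH:3]=[CH:7][O:9][C@H:5](c2ccco2)[C:8]1(C)C`. On the aldehyde partner, C1 bears a methyl group and one hydrogen, C3 is joined to it by a double bond and to C7 by a single bond, and C7 is the aldehyde carbon with O9 on it. On the alkene partner, C8 bears two methyl groups, and C5 bears a furan ring and one hydrogen.

As drawn, from left to right, this step is a hetero-Diels-Alder reaction of a heterodiene with an alkene.

C1-C8 forms and O9-C5 forms, closing a ring of six atoms. C3-C7 rises to a double bond as C1-C3 drops to a single bond. C7-O9 drops to a single bond, and C8-C5 drops to a single bond.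

The forecaster reasoned that an electron-poor aldehyde would suit an alkene enriched by its methyl groups and furan ring. The forecaster argued that the furan ring would steady a positive charge building on C5. Attaching C1 to C8 was expected to push the barrier up because C8 would become a quaternary centre. The forecaster reasoned that trading two pi bonds for two new single bonds would release energy. It thought that the lost conjugation of the alkene with the furan ring would trim that release. The lost conjugation of the aldehyde and the new quaternary carbon should trim it further.

Now for a number on the climb. The setting, unless another is named: electronic energy, ωB97M-V/def2-TZVP//B3LYP-D3(BJ)/def2-SVP, the gas phase, with a barrier measured from the separated molecules.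

The endo transition state, where the reacting atoms form a ring of six, comes with a barrier of 30.4 kcal/mol at ωB97M-V/def2-TZVP//B3LYP-D3(BJ)/def2-SVP in the gas phase, in electronic energy, above the separated molecules. The blind forecast of 24.0 kcal/mol for the barrier in electronic energy above the separated molecules at ωB97M-V/def2-TZVP//B3LYP-D3(BJ)/def2-SVP in the gas phase came out 6.4 kcal/mol too low.

The separated molecules are one starting point. The two partners also form a complex at the reactant end of the path, and from that minimum the calculation has a barrier of 34.9 kcal/mol at ωB97M-V/def2-TZVP//B3LYP-D3(BJ)/def2-SVP in the gas phase, in electronic energy, above the complex of the two partners. Counted from the complex of the two partners the barrier in electronic energy at B3LYP-D3(BJ)/def2-SVP in the gas phase is 6.7 kcal/mol higher than counted from the separated molecules. One caution: in a basis of this size each partner borrows the other's basis functions once the two are close, which lowers the complex and the transition state by a few kcal/mol against the separated molecules (basis-set superposition).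

Now hold the structures fixed and change the method. Level after level on the same structures (the saddle point and the minima on both sides, from B3LYP-D3(BJ)/def2-SVP), the barrier in electronic energy above the separated molecules in the gas phase reads 23.8 kcal/mol at B3LYP-D3(BJ)/def2-SVP, 28.6 kcal/mol at B3LYP-D3(BJ)/def2-TZVP, 22.4 kcal/mol at PBE0-D3(BJ)/def2-SVP, 29.9 kcal/mol at ωB97X-D/6-311+G(d,p) and 30.4 kcal/mol at ωB97M-V/def2-TZVP. Taking the shifts one by one, set against B3LYP-D3(BJ)/def2-SVP, B3LYP-D3(BJ)/def2-TZVP//B3LYP-D3(BJ)/def2-SVP raises the barrier, counted from the separated molecules, by 4.8 kcal/mol; both barriers are in electronic energy in the gas phase. Next, set against B3LYP-D3(BJ)/def2-SVP, PBE0-D3(BJ)/def2-SVP//B3LYP-D3(BJ)/def2-SVP lowers the barrier, counted from the separated molecules, by 1.4 kcal/mol; both barriers are in electronic energy in the gas phase. Finally, set against B3LYP-D3(BJ)/def2-SVP, ωB97X-D/6-311+G(d,p)//B3LYP-D3(BJ)/def2-SVP raises the barrier, counted from the separated molecules, by 6.1 kcal/mol; both barriers are in electronic energy in the gas phase.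

The step shows a reaction energy of -19.0 kcal/mol at ωB97M-V/def2-TZVP//B3LYP-D3(BJ)/def2-SVP in the gas phase, in electronic energy, between the minima at the two ends of the path. The path carries a reaction energy of -12.4 kcal/mol at B3LYP-D3(BJ)/def2-SVP in the gas phase, in electronic energy, between the minima at the two ends of the path. The calculation reports a reaction energy of -24.2 kcal/mol at ωB97M-V/def2-TZVP//B3LYP-D3(BJ)/def2-SVP in the gas phase, in electronic energy, between the separate, relaxed molecules of the two sides. The blind forecast of -19.0 kcal/mol for the reaction energy in electronic energy between the separate, relaxed molecules of the two sides at ωB97M-V/def2-TZVP//B3LYP-D3(BJ)/def2-SVP in the gas phase came out 5.2 kcal/mol too high.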